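`C[Si](C)(C)O[C:3]1=[CH:1][C@@H:4](C)[S:8](=O)(=O)[CH2:5]1>>C[Si](C)(C)O[C:3](/[CH:1]=[CH:4]/C)=[CH2:5].O=[S:8]=O`

`C[C@H:4]1[CH:1]=[C:3](c2ccccc2)[CH2:5][S:8]1(=O)=O>>C/[CH:4]=[CH:1]/[C:3](c1ccccc1)=[CH2:5].O=[S:8]=O`

The pair shown is made of two reactions of a single class: each time, from left to right as drawn, a cheletropic loss of sulfur dioxide from a 3-sulfolene to a diene.

The one change between the two reactions is the group on C3: the trimethylsiloxy member carries a trimethylsiloxy group there, bonded through its oxygen, and the phenyl member carries a phenyl ring, bonded through a ring carbon. On the left-hand side of each reaction stands a single molecule, a five-membered ring of C3, C1, C4, S8 and C5. In this ring S8 bears two oxygens, C4 bears a methyl group, and C1 is joined to C3 by a double bond. On the right-hand side stand two molecules: an open-chain diene with the carbon sequence C5, C3, C1, C4, and sulfur dioxide, made up of S8 and its two oxygens. In both members the bonds C4-S8 and C5-S8 are gone. C1-C3 drops to a single bond, and C3-C5 and C4-C1 each rise to a double bond. On both sides the changed group sits on C3, an atom of the two bonds C1-C3 and C3-C5. C3 holds no bond to S8, and it neighbours C5, an end of the C5-S8 bond.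

At neither level is a structure relaxed again: reactants and products stand as optimised at B3LYP-D3(BJ)/def2-SVP; the four reaction energies are electronic energies, computed for the gas phase; one definition serves both members: right-hand side less left-hand side, taken between the separate, relaxed molecules of the two sides; which member has the lower, that is the more negative, reaction energy is said only for differences above 1.0 kcal/mol. At B3LYP/def2-SVP the reaction energy of the trimethylsiloxy member is 0.1 kcal/mol and that of the phenyl member 3.0 kcal/mol: a difference of 2.9 kcal/mol, and the trimethylsiloxy member lies lower. At B3LYP-D3(BJ)/def2-SVP the trimethylsiloxy member shows a reaction energy of 8.6 kcal/mol, the phenyl member one of 10.5 kcal/mol; the two differ by 1.9 kcal/mol, with the trimethylsiloxy member the lower. On paper, the phenyl member's reaction forwards and the trimethylsiloxy member's backwards add up to an exchange, whose energy is the phenyl member's reaction energy less the trimethylsiloxy member's. The shifts from B3LYP/def2-SVP to B3LYP-D3(BJ)/def2-SVP are +8.5 kcal/mol (the trimethylsiloxy member) and +7.5 kcal/mol (the phenyl member); the difference between the two changes by 1.0 kcal/mol, from +2.9 kcal/mol to +1.9 kcal/mol. For this class the count runs over 438 pairs, which draw on 294 reactions: the median shift of a reaction energy is 7.8 kcal/mol in size, the median change of a difference 0.4 kcal/mol; eight in ten differences change by 1.1 kcal/mol or less; a lower member can be named at B3LYP/def2-SVP in 334 pairs: at B3LYP-D3(BJ)/def2-SVP the same member is lower in 312, the other in none, and the call is too close in 22; the pairs counted for the class include this pair. Looking ahead to the next pair of this class, the difference at B3LYP/def2-SVP serves as the estimate at B3LYP-D3(BJ)/def2-SVP, to within 1.1 kcal/mol eight times out of ten; the ranking is kept in 312 of 334 ranked pairs; a difference changes by 0.4 kcal/mol in the median, a reaction energy on its own shifts by 7.8 kcal/mol: at least twice as much; agreement between the two settings is counted; the accuracy of either level is a separate matter. Held against that rule, this pair's difference changes by 1.0 kcal/mol, within the rule's 1.1 kcal/mol; the ranking is the same both times: the trimethylsiloxy member lies lower at B3LYP/def2-SVP and at B3LYP-D3(BJ)/def2-SVP.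

How often such an estimate holds was counted on some computed cases of the class; for further cases it may hold less often.

On the same geometries the more reliable ωB97M-V/def2-TZVP gives reaction energies of +16.6 kcal/mol for the trimethylsiloxy member and +18.5 kcal/mol for the phenyl member.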